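`C=C/[CH:1]=[N+:5](/C)[O-:8].C[C:9](C)=[S:7]`

The bonds at stake are C1-S7 and O8-C9, here in the vinyl member: `C=C/[CH:1]=[N+:5](/C)[O-:8].C[C:9](C)=[S:7]>>C=C[C@H:1]1[N:5](C)[O:8][C:9](C)(C)[S:7]1`. C1-S7 forms, O8-C9 forms, C1-N5 drops to a single bond and S7-C9 drops to a single bond. The ring drawn in the product holds five atoms: C1, N5, O8, C9 and S7. The cyano member carries the same labels: `C/[N+:5]([O-:8])=[CH:1]/C#N.C[C:9](C)=[S:7]>>C[N:5]1[O:8][C:9](C)(C)[S:7][C@H:1]1C#N`.

What separates the two drawings? One group: C1 carries the vinyl group in the one reaction and the cyano group in the other, and the second molecule, `C[C:9](C)=[S:7]`, is common to both. The group stands on C1. C1 gains a bond in this step, C1-S7.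

What does that swap do to the barrier? What happens to each new bond at the transition state? Does anything found there go with the barrier?

First the terms: barriers are counted from the separated molecules; unless something else is named they are given in electronic energy, in the gas phase, at ωB97M-V/def2-TZVP//B3LYP-D3(BJ)/def2-SVP. For the barrier itself, from the vinyl member to the cyano member the barrier in electronic energy above the separated molecules at ωB97M-V/def2-TZVP//B3LYP-D3(BJ)/def2-SVP in the gas phase goes up by 1.5 kcal/mol, from -0.3 kcal/mol to 1.2 kcal/mol.

The structures at the saddle point come next. In both members the reacting atoms form a ring of five atoms at the transition state. The bond to ask about next is C1-S7, the new bond on the atom that carries the group. How long is it in each member? The optimised structures show C1-S7 at 2.55 Å at the transition state of the vinyl member and C1-S7 at 2.52 Å at the transition state of the cyano member.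

Then the other new bond, O8-C9, which touches neither C1 nor its group. How do the two members stand here? In the calculation, O8-C9 at the transition state of the cyano member, 2.01 Å, is longer than that bond at the transition state of the vinyl member, 1.91 Å.

Lengths are one measure and bond orders another: bond orders are Wiberg bond orders in the IAO basis, at B3LYP-D3(BJ)/def2-SVP. How far have the two forming bonds come in each member? The mean share of their change in bond order that the two forming bonds have made at the transition state of the vinyl member, 42%, and that at the transition state of the cyano member, 37%, are about the same. How evenly do they share that change? The synchronicity at the transition state of the vinyl member, 0.81, is smaller than that at the transition state of the cyano member, 0.90.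

Where on the path does each saddle point stand? The transition state of the vinyl member is central, and the transition state of the cyano member is early.

Where does each reaction end, with the ring closed? The reaction energy in electronic energy between the separate, relaxed molecules of the two sides at ωB97M-V/def2-TZVP//B3LYP-D3(BJ)/def2-SVP in the gas phase for the vinyl member, -28.1 kcal/mol, is higher than that for the cyano member, -30.6 kcal/mol.

And the O8-C9 distance at the transition state: does it go along with the barrier in this pair?

In this pair the lower barrier in electronic energy above the separated molecules at ωB97M-V/def2-TZVP//B3LYP-D3(BJ)/def2-SVP in the gas phase goes with the shorter O8-C9 distance at the transition state.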